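`O=C1CC[N+:5](=[CH2:9])[N-:3]1.FC(F)(F)[C:8]#[CH:1]>>O=C1CC[N:5]2[CH2:9][C:8](C(F)(F)F)=[CH:1][N:3]12`

`O=C1CC[N+:5](=[CH2:9])[N-:3]1.C1CC1[C:8]#[CH:1]>>O=C1CC[N:5]2[CH2:9][C:8](C3CC3)=[CH:1][N:3]12`

The two reactions shown share their class: either one, taken from left to right as drawn, is a 1,3-dipolar cycloaddition of an azomethine imine to an alkyne.

Both the trifluoromethyl member and the cyclopropyl member start from one azomethine imine, `[CH2:9]=[N+:5]1CCC(=O)[N-:3]1`. It is a five-membered ring in which N3 carries the negative formal charge and is bonded to the carbonyl carbon, while N5 carries the positive formal charge and holds the exocyclic methylene carbon C9 by a double bond. The second molecule on the left-hand side of each reaction is a terminal alkyne, with C8 joined to C1 by a triple bond and a hydrogen on C1. The right-hand side of each reaction holds one neutral molecule with two five-membered rings that share N3 and N5. The new ring runs through N5, C9, C8, C1 and N3. Two bonds form: C9-C8 and N3-C1. The C9-N5 double bond drops to a single bond, and the C8-C1 triple bond drops to a double bond. The formal charges on N3 and N5 are gone. The one group changed is the substituent on C8: a trifluoromethyl group in the trifluoromethyl member, a cyclopropyl group in the cyclopropyl member. On the left-hand side it sits on the alkyne carbon C8. On the right-hand side it sits on C8 as a ring alkene carbon bonded to C9 and C1. On both sides, then, it stands directly on an atom whose bonds change.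

The same structures, optimised at B3LYP-D3(BJ)/def2-SVP, are used for both kinds of energy, and the harmonic frequencies come from that level; the reaction energies compared come from the single level B3LYP-D3(BJ)/def2-SVP, for the gas phase; which member has the lower, that is the more negative, reaction energy is said only for differences above 1.0 kcal/mol; both reaction energies are defined alike: the difference between the separate, relaxed molecules of the two sides, with the left-hand side subtracted; a molecule's zero-point-corrected energy takes in, beside the electronic energy, the energy that its harmonic vibrations keep at absolute zero. The reaction energies in electronic energy are -68.7 kcal/mol (the trifluoromethyl member) and -60.0 kcal/mol (the cyclopropyl member): the trifluoromethyl member is lower in reaction energy by 8.7 kcal/mol. The trifluoromethyl member's reaction energy in the zero-point-corrected energy amounts to -64.2 kcal/mol, the cyclopropyl member's to -55.5 kcal/mol: a difference of 8.7 kcal/mol, and the trifluoromethyl member lies lower. Run the cyclopropyl member's reaction forwards and the trifluoromethyl member's backwards, on paper: the energy of that exchange is the cyclopropyl member's reaction energy less the trifluoromethyl member's. From electronic energy to the zero-point-corrected energy, +4.5 kcal/mol is the shift of the trifluoromethyl member's reaction energy and +4.5 kcal/mol that of the cyclopropyl member's; the difference is +8.7 kcal/mol both times: unchanged to the tenth. From 257 reactions of this class 263 pairs were formed and counted: signs aside, the median is 4.4 kcal/mol for a reaction energy's shift and 0.1 kcal/mol for a difference's change, and 0.3 kcal/mol bounds the change in eight pairs out of ten; of 197 pairs with a lower member in electronic energy, that member is still the lower in the zero-point-corrected energy in 194, the other one in none, and the call is too close in 3; this pair is one of the pairs counted for the class. On a further pair from this class, estimate the difference in the zero-point-corrected energy by the one in electronic energy; eight times out of ten the two lie within 0.3 kcal/mol; of the 197 ranked pairs the ranking survives in 194; for a single reaction energy the median shift is 4.4 kcal/mol: at least twice a difference's 0.1 kcal/mol; the counts compare one setting with the other and give no verdict on the harmonic treatment. The rule holds exactly here: the difference is the same to the tenth at both settings; in electronic energy as in the zero-point-corrected energy, the lower reaction energy belongs to the trifluoromethyl member.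

How often such an estimate holds was counted on some computed cases of the class; for further cases it may hold less often.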